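Here are the structures I have: `COC(=O)C[N:9](C)C.COC(=O)[CH2:2][Br:5]>>COC(=O)C[N+:9](C)(C)[CH2:2]C(=O)OC.[Br-:5]`. The forecaster thought that N9 would attack C2 from the back and push Br5 out in a single move. The step drawn here, read from left to right, is a Menshutkin reaction (an amine with an alkyl halide). Partner A is `COC(=O)C[N:9](C)C`, which bears N9, and partner B is `COC(=O)[CH2:2][Br:5]`, which bears C2 and Br5.

I read the drawing before anything else. N9 carries two methyl groups and a methylene arm that ends in an ester group. C2 carries two hydrogens, an ester group and Br5. N9-C2 forms. C2-Br5 breaks. Bromide leaves as an anion, and the nitrogen ends with four carbon neighbours and a positive charge. That much is settled.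

Now I follow the forecaster's argument, step by step. The forecaster reasoned that the ester group on C2 would make that carbon a good electrophile. It argued that the carbonyl pi system would overlap with a developing p-like orbital at C2 and would stabilise the partial charges. The forecaster assumed that the ester-bearing arm would lower the electron density at N9. The forecaster judged that bromide would be a good leaving group. The forecaster inferred a figure for the barrier from the activated electrophile set against the weakened nucleophile. It pictured C2 passing through a trigonal bipyramid with N9 and Br5 on one line. The forecaster concluded that the transition state would be central. The forecaster guessed a distance for each of the two changing bonds at that point.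

I leave the argument there and go to the calculation. What shape does the path take? The path runs in one stage.

I take the geometry next, one bond at a time. The new bond has a fixed endpoint, so I write that down: the path ends with an N9-C2 distance of 1.51 Å at the product end of the path. Then the transition state itself. The optimised structure has an N9-C2 distance of 2.22 Å at the transition state. The forecast of 2.15 Å for N9-C2 was 0.07 Å too short, which counts as a hit.

The breaking bond gets the same treatment. I begin at the other end of the path, with a C2-Br5 distance of 1.99 Å at the reactant end of the path. Back to the transition state. Here the computed structure has a C2-Br5 distance of 2.43 Å at the transition state. The forecast of 2.40 Å for C2-Br5 was 0.03 Å too short, which counts as a hit.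

Distances alone leave me short, and I want bond orders too. Bond orders are Wiberg bond orders in the IAO basis and charges are IAO charges, at B3LYP-D3(BJ)/ma-def2-SVP (with p functions on hydrogen). The calculation arrives at a bond order of 0.32 for N9-C2 at the transition state and a bond order of 0.50 for C2-Br5. Each of those needs its own scale. N9-C2 has covered 33% of the way to its product bond order, and C2-Br5 has covered 48% of the way to its product bond order. The two forming and breaking bonds have made 41% of their change in bond order on average. So where on the path does the transition state sit? The blind forecast that the transition state would be central holds: this is a central transition state.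

Charge comes next, and I keep each atom beside itself. For N9 I pair a charge of -0.23 e on N9 at the reactant end of the path with a charge of -0.11 e on N9 at the transition state. For C2 I pair a charge of -0.29 e on C2 at the reactant end of the path with a charge of -0.17 e on C2 at the transition state. For Br5 I pair a charge of -0.09 e on Br5 at the reactant end of the path with a charge of -0.52 e on Br5 at the transition state. Now the partners as wholes. Partner A has given up 0.33 e of charge at the transition state, and partner B has taken up 0.33 e of charge at the transition state.

I write down the frontier levels as well. Partner A has the HOMO of partner A at -5.9 eV at B3LYP-D3(BJ)/ma-def2-SVP (with p functions on hydrogen) and the LUMO of partner A at -0.2 eV at B3LYP-D3(BJ)/ma-def2-SVP (with p functions on hydrogen). Partner B has the HOMO of partner B at -8.0 eV at B3LYP-D3(BJ)/ma-def2-SVP (with p functions on hydrogen) and the LUMO of partner B at -1.7 eV at B3LYP-D3(BJ)/ma-def2-SVP (with p functions on hydrogen). Which pairing lies closer? The gap from the HOMO of partner A to the LUMO of partner B at B3LYP-D3(BJ)/ma-def2-SVP (with p functions on hydrogen), 4.2 eV, is smaller than the gap from the HOMO of partner B to the LUMO of partner A at B3LYP-D3(BJ)/ma-def2-SVP (with p functions on hydrogen), 7.7 eV.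

Energies start here, and I fix the convention once. Unless something else is named, an energy here is a free energy (harmonic, 1 atm) at B3LYP-D3(BJ)/def2-TZVP on geometries from B3LYP-D3(BJ)/ma-def2-SVP (with p functions on hydrogen) in a conductor-like polarizable continuum model of acetonitrile, and a barrier is counted from the complex of the two partners; the geometries were optimised in that medium too. I ask what each partner pays to take on its shape at the saddle point. The electronic distortion energy of partner A at B3LYP-D3(BJ)/ma-def2-SVP (with p functions on hydrogen) in a conductor-like polarizable continuum model of acetonitrile, 1.2 kcal/mol, is smaller than that of partner B, 20.1 kcal/mol. Against that cost stands an electronic interaction energy of -18.5 kcal/mol between the two distorted partners at the transition state at B3LYP-D3(BJ)/ma-def2-SVP (with p functions on hydrogen) in a conductor-like polarizable continuum model of acetonitrile.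

Then the two ends of the path. The calculation arrives at a reaction energy in free energy (harmonic, 1 atm) between the minima at the two ends of the path at B3LYP-D3(BJ)/def2-TZVP//B3LYP-D3(BJ)/ma-def2-SVP (with p functions on hydrogen) in a conductor-like polarizable continuum model of acetonitrile that comes to -14.7 kcal/mol.

One question remains, and I have kept it for the end: how high is the step? On the geometries optimised at B3LYP-D3(BJ)/ma-def2-SVP (with p functions on hydrogen), the saddle point's and those of the minima on both sides, the barrier in free energy (harmonic, 1 atm) above the complex of the two partners in a conductor-like polarizable continuum model of acetonitrile comes to 11.6 kcal/mol at B3LYP-D3(BJ)/ma-def2-SVP (with p functions on hydrogen), 16.8 kcal/mol at M06-2X/def2-TZVP, 14.4 kcal/mol at PBE0-D3(BJ)/def2-TZVP, 17.5 kcal/mol at ωB97M-V/def2-TZVP and 12.0 kcal/mol at B3LYP-D3(BJ)/def2-TZVP. The blind forecast of 19.0 kcal/mol for the barrier in free energy (harmonic, 1 atm) above the complex of the two partners at B3LYP-D3(BJ)/def2-TZVP//B3LYP-D3(BJ)/ma-def2-SVP (with p functions on hydrogen) in a conductor-like polarizable continuum model of acetonitrile was 7.0 kcal/mol too high.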